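`Cl[C:4]1=[CH:2]C[CH:5]=[CH:3]1.Fc1cc(F)cc([CH:1]=[O:7])c1`

The ring where the bonds change has six atoms, C2, C4, C3, C5, O7 and C1, and the step that builds it is `Cl[C:4]1=[CH:2]C[CH:5]=[CH:3]1.Fc1cc(F)cc([CH:1]=[O:7])c1>>Fc1cc(F)cc([C@@H:1]2[C@H:2]3C[C@H:5]([CH:3]=[C:4]3Cl)[O:7]2)c1`. The step drawn here, read from left to right, is a hetero-Diels-Alder reaction of a diene with a heterodienophile. Reading the drawing atom by atom: the two carbon-carbon double bonds of the five-membered ring are C2-C4 and C3-C5, and C4 carries the chlorine. C1 is the aldehyde carbon, bonded to the difluorophenyl ring, and O7 is its oxygen. Two bonds form, C2-C1 and C5-O7. C2-C4, C3-C5 and C1-O7 each drop to a single bond, and C4-C3 rises to a double bond. The methylene carbon between C2 and C5 becomes a bridge in the product. The transition state is endo.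

Note for later: this is one saddle point, and the word barrier still needs pinning down. What kind of energy goes into the number? From which zero is it counted? How far apart do the different quotes stand?

The convention for these notes: here the level is ωB97M-V/def2-TZVP//B3LYP-D3(BJ)/def2-SVP in the gas phase, energies are told in electronic energy and a barrier is measured from the separated molecules, save where something else is named. The bare number for this saddle point is a 16.7 kcal/mol barrier at ωB97M-V/def2-TZVP//B3LYP-D3(BJ)/def2-SVP in the gas phase, in electronic energy, above the separated molecules.

Now the kinds of energy, taken one correction at a time. The next stop is an 18.7 kcal/mol barrier at ωB97M-V/def2-TZVP//B3LYP-D3(BJ)/def2-SVP in the gas phase, in electronic energy with zero-point energy, above the separated molecules. Thermal terms then bring a 17.9 kcal/mol barrier at ωB97M-V/def2-TZVP//B3LYP-D3(BJ)/def2-SVP in the gas phase, in enthalpy, above the separated molecules.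

The free energy of activation is the free-energy gap between the transition state and the starting state of the count, the quantity that enters a rate constant. Here the calculation arrives at a 32.3 kcal/mol barrier at ωB97M-V/def2-TZVP//B3LYP-D3(BJ)/def2-SVP in the gas phase, in free energy (harmonic, 1 atm), above the separated molecules. A change of standard state gives a 30.4 kcal/mol barrier at ωB97M-V/def2-TZVP//B3LYP-D3(BJ)/def2-SVP in the gas phase, in free energy (harmonic, 1 M), above the separated molecules. Then come the low modes, with a 33.3 kcal/mol barrier at ωB97M-V/def2-TZVP//B3LYP-D3(BJ)/def2-SVP in the gas phase, in free energy (low modes after Grimme, 1 atm), above the separated molecules. The same treatment with the other standard state gives a 31.4 kcal/mol barrier at ωB97M-V/def2-TZVP//B3LYP-D3(BJ)/def2-SVP in the gas phase, in free energy (low modes after Grimme, 1 M), above the separated molecules.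

Where does the count begin? The two molecules can stand apart, or they can form a complex at the reactant end of the path. That complex as the zero brings a 23.5 kcal/mol barrier at ωB97M-V/def2-TZVP//B3LYP-D3(BJ)/def2-SVP in the gas phase, in electronic energy, above the complex of the two partners. The free-energy counterpart is a 27.1 kcal/mol barrier at ωB97M-V/def2-TZVP//B3LYP-D3(BJ)/def2-SVP in the gas phase, in free energy (harmonic, 1 atm), above the complex of the two partners. The gap between the two zeros also has a number of its own, worth keeping in these notes. Counted from the complex of the two partners the barrier in electronic energy at B3LYP-D3(BJ)/def2-SVP in the gas phase is 9.7 kcal/mol higher than counted from the separated molecules. The depth of the complex is no sharp number here: in a double-zeta basis close partners borrow each other's basis functions, and that lowers both the complex and the transition state by a few kcal/mol against the separated molecules.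

Last, the end of the step. The step has a -5.3 kcal/mol reaction energy at ωB97M-V/def2-TZVP//B3LYP-D3(BJ)/def2-SVP in the gas phase, in electronic energy, between the minima at the two ends of the path. The path also shows a 0.4 kcal/mol reaction energy at B3LYP-D3(BJ)/def2-SVP in the gas phase, in electronic energy, between the minima at the two ends of the path.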